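`COc1ccccc1[C:1]#[N+:4][N-:6]/[CH:7]=[CH:2]/C`

Let's put the step on the board: we have one new bond to make, C1-C2, and the reaction as drawn is `COc1ccccc1[C:1]#[N+:4][N-:6]/[CH:7]=[CH:2]/C>>COc1ccccc1[C:1]1=[N:4][N:6]=[CH:7][C@H:2]1C`. On the left we see an open chain. C1 carries a benzene ring with a methoxy group on the neighbouring ring carbon, and C1 is triply bonded to N4. N4 is joined to N6, N6 to C7, and C7 is double-bonded to C2, which carries a methyl group and a hydrogen. As drawn, from left to right, this step is a 1,5-electrocyclisation of an N-vinyl nitrile imine. Now we read across the arrow. C1-N4 is drawn triple on the left and double on the right. N6-C7 rises to a double bond, and C7-C2 drops to a single bond. N6-N4 is drawn single on both sides. The ring in the product has five atoms.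

That leaves us several open questions. The two ends of the chain have to meet, so how far apart are they at the top of the climb? Do the bonds along the chain shift with the new bond, or do they wait for it? Is there an intermediate on the way? Do the two closing carbons trade charge as they approach? And what does the closure cost?

Let's fix our terms. By bond order is meant the Wiberg bond order in the IAO basis, by charge the IAO charge, at B3LYP-D3(BJ)/def2-SVP. The saddle point has a single imaginary frequency of 339i cm-1. Its optimised structure has C1-C2 at 2.41 Å at the transition state and a C1-C2 bond order of 0.30. For the new bond, C1-C2 has covered 26% of the way to its product bond order. Around N4 we find a C1-N4 bond order of 1.94 and an N6-N4 bond order of 1.37. Around C7 we find an N6-C7 bond order of 1.33 and a C7-C2 bond order of 1.55. Where does that place the saddle point, and what of our intermediate? This is an early transition state, and the path runs in one stage.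

On to the charges at the two closing carbons. The calculation assigns the reactant a charge of 0.06 e on C1 at the reactant end of the path and a charge of -0.20 e on C2. The saddle point carries a charge of 0.04 e on C1 at the transition state and a charge of -0.18 e on C2.

That brings us to the height of the climb. Energies are given in electronic energy with zero-point energy at ωB97M-V/def2-TZVP//B3LYP-D3(BJ)/def2-SVP in the gas phase and a barrier is counted from the minimum at the reactant end of the path, unless something else is named. Closing the ring costs a 14.0 kcal/mol barrier in electronic energy with zero-point energy above the minimum at the reactant end of the path at ωB97M-V/def2-TZVP//B3LYP-D3(BJ)/def2-SVP in the gas phase. The product sits at the far end of the path, and for the whole step we write down a reaction energy of -42.2 kcal/mol in electronic energy with zero-point energy between the minima at the two ends of the path at ωB97M-V/def2-TZVP//B3LYP-D3(BJ)/def2-SVP in the gas phase.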